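`O=[N+]([O-])/[CH:6]=[CH:7]/[CH:4]=[CH2:5].CCC(=O)[C:8](C)=[CH2:9]`

The ring to keep in view has six atoms, C4, C5, C6, C7, C8 and C9, and the step as drawn is `O=[N+]([O-])/[CH:6]=[CH:7]/[CH:4]=[CH2:5].CCC(=O)[C:8](C)=[CH2:9]>>CCC(=O)[C@@:8]1(C)[CH2:5][CH:4]=[CH:7][C@H:6]([N+](=O)[O-])[CH2:9]1`. The step drawn here, read from left to right, is a Diels-Alder reaction. C6 carries the nitro group, and C8 carries a methyl group and the propanoyl group. Two bonds form, C5-C8 and C6-C9, and a new ring closes. C4-C7 rises to a double bond. C5-C4 drops to a single bond, C7-C6 drops to a single bond, and C8-C9 drops to a single bond. The saddle point is exo, with propanoyl as the reference group, and in it the propanoyl carbonyl is s-cis to the reacting C8-C9 double bond.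

What is open for me: how high is this barrier, and which number do I mean when I say so? How far does it move with the kind of energy, with the level, with the medium?

Fix the convention first: here the level is ωB97M-V/def2-TZVP//B3LYP-D3(BJ)/def2-SVP in the gas phase, energies are told in electronic energy and a barrier is measured from the separated molecules, save where something else is named. The calculation gives the step a barrier of 18.2 kcal/mol in electronic energy above the separated molecules at ωB97M-V/def2-TZVP//B3LYP-D3(BJ)/def2-SVP in the gas phase.

Now walk through the kinds of energy, starting from that bare value. Zero-point energy is the vibrational energy a molecule keeps in its lowest state. Counting it, the step has a barrier of 20.0 kcal/mol in electronic energy with zero-point energy above the separated molecules at ωB97M-V/def2-TZVP//B3LYP-D3(BJ)/def2-SVP in the gas phase. Enthalpy gives a barrier of 19.2 kcal/mol in enthalpy above the separated molecules at ωB97M-V/def2-TZVP//B3LYP-D3(BJ)/def2-SVP in the gas phase. The harmonic free energy gives the step a barrier of 33.5 kcal/mol in free energy (harmonic, 1 atm) above the separated molecules at ωB97M-V/def2-TZVP//B3LYP-D3(BJ)/def2-SVP in the gas phase. The low modes come next, and their treatment gives a barrier of 34.3 kcal/mol in free energy (low modes after Grimme, 1 atm) above the separated molecules at ωB97M-V/def2-TZVP//B3LYP-D3(BJ)/def2-SVP in the gas phase. The standard state is the final switch on this ladder, which leaves a barrier of 31.6 kcal/mol in free energy (harmonic, 1 M) above the separated molecules at ωB97M-V/def2-TZVP//B3LYP-D3(BJ)/def2-SVP in the gas phase. With both switches in place, the step shows a barrier of 32.4 kcal/mol in free energy (low modes after Grimme, 1 M) above the separated molecules at ωB97M-V/def2-TZVP//B3LYP-D3(BJ)/def2-SVP in the gas phase.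

Next, the geometries stay put and only the energy evaluation changes. Side by side, the barrier in electronic energy above the separated molecules in the gas phase, always with the saddle point and the minima on both sides as optimised at B3LYP-D3(BJ)/def2-SVP, comes to 11.6 kcal/mol at B3LYP-D3(BJ)/def2-SVP, 11.8 kcal/mol at B3LYP-D3(BJ)/6-31G(d), 15.4 kcal/mol at ωB97X-D/def2-SVP, 19.4 kcal/mol at ωB97X-D/def2-TZVP and 18.2 kcal/mol at ωB97M-V/def2-TZVP. Now take the changes one at a time. With the other basis set on the same functional, going from B3LYP-D3(BJ)/def2-SVP to B3LYP-D3(BJ)/6-31G(d)//B3LYP-D3(BJ)/def2-SVP, in electronic energy in the gas phase, moves the barrier, counted from the separated molecules, by 0.2 kcal/mol: the two values count as about the same. Swapping the functional, basis set kept, going from B3LYP-D3(BJ)/def2-SVP to ωB97X-D/def2-SVP//B3LYP-D3(BJ)/def2-SVP, in electronic energy in the gas phase, raises the barrier, counted from the separated molecules, by 3.8 kcal/mol. Swapping the basis set as well, going from B3LYP-D3(BJ)/def2-SVP to ωB97X-D/def2-TZVP//B3LYP-D3(BJ)/def2-SVP, in electronic energy in the gas phase, raises the barrier, counted from the separated molecules, by 7.8 kcal/mol.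

Solvent comes at the end of the list: the barrier, counted from the separated molecules, moves by 0.5 kcal/mol on the way from the gas phase into a conductor-like polarizable continuum model of toluene, at B3LYP-D3(BJ)/def2-SVP, in electronic energy: the two values count as about the same. Swap the medium and the barrier, counted from the separated molecules, moves by 0.9 kcal/mol on the way from the gas phase into a conductor-like polarizable continuum model of acetonitrile, at B3LYP-D3(BJ)/def2-SVP, in electronic energy: the two values count as about the same. Last of the three, the barrier, counted from the separated molecules, moves by 0.6 kcal/mol on the way from the gas phase into the SMD (solvation model based on density) continuum model of acetonitrile, at B3LYP-D3(BJ)/def2-SVP, in electronic energy: the two values count as about the same.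

Where does the step lead? The path closes with a reaction energy that comes to -37.4 kcal/mol in electronic energy between the minima at the two ends of the path at B3LYP-D3(BJ)/def2-SVP in the gas phase. It closes with a reaction energy that comes to -42.9 kcal/mol in electronic energy between the minima at the two ends of the path at ωB97M-V/def2-TZVP//B3LYP-D3(BJ)/def2-SVP in the gas phase.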